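A: How high is the barrier in this step?

B: Look at the drawing first: `O=c1[nH]c(=O)n([C@@H]2C[C@@H]([OH:6])[C@@H](CO)O2)nc1[CH:1]=[O:5].[RuH2:7]<-1<-2(<-[C-]#[O+:8])<-[NH:4](CC[P]2(C(C)C)C(C)C)CC[P]1(C(C)C)C(C)C>>O=c1[nH]c(=O)n([C@@H]2C[C@@H]([OH:6])[C@@H](CO)O2)nc1[CH2:1][O-:5].[RuH+:7]<-1<-2(<-[NH:4](CC[P]1(C(C)C)C(C)C)CC[P]2(C(C)C)C(C)C)<-[C-]#[O+:8]`. What happens here is the shift of a hydride from a pincer complex of ruthenium to a carbonyl group, as far as the ion pair.

A: Where do the geometries come from?

B: Behind the coordinates and energies stands a neural network potential named OrbMol v2.

A: What sits on the metal?

B: At the start Ru7 holds carbon monoxide and an amine pincer with two diisopropylphosphino arms. Ru7 also holds H7 and a further hydride. C1 and O5 form the aldehyde group, which sits on a ring bearing carbonyl groups. As the drawing has it, C1-H7 forms while Ru7-H7 breaks. The two drawn molecules form a single complex at the start.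

A: What did the forecast say?

B: The forecaster had the drawing, the kind of step, the method and a note on the starting form, but no number. The forecaster judged that a very strong donor opposite each hydride left Ru7-H7 weak and unusually hydridic, with the phosphine arms adding further electron density. It reasoned that the electron-poor ring made C1 a strong electrophile and spread the charge growing on O5 by induction. It expected N4-H4, beside the departing hydride, to hydrogen-bond to O5, keeping the partners compact and offsetting much of the cost of separating charge. It judged the barrier low, arising mostly from reorienting the aldehyde and bending it out of conjugation. It placed the saddle point early to central, reasoning that metal-hydride bonds lengthen little until the hydrogen has largely left. It weighed the lost neutrality against the hydrogen bond to O5, close electrostatic attraction and a stabilised alkoxide, and committed to a nearly thermoneutral, slightly uphill step.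

A: What did the calculation find for the moving hydride?

B: C1-H7 is 1.58 Å in the transition structure. For C1-H7 in the transition structure the guess came to 1.75 Å, 0.17 Å too long. Ru7-H7 is 1.76 Å in the transition structure. The forecast of 1.80 Å for Ru7-H7 at the saddle point proved 0.04 Å too long. O5-C1 is 1.24 Å at the saddle point, and the angle Ru7-H7-C1 is 140° at the saddle.

A: And the amine?

B: At the transition state O5···H4 measures 1.86 Å. N4-H4 is 1.03 Å at the transition state, and the angle N4-H4-O5 measures 151° at the transition state. At the saddle point Ru7-N4 measures 2.18 Å. H4 stays on N4, and at the end it holds O5 in an ion pair, and its own move was not followed.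

A: Does the hydroxyl group carrying H6 reach the carbon monoxide on Ru7?

B: Before the step the distance H6···O8 is 2.0 Å, at the saddle point 2.1 Å, after the step 2.2 Å.

A: What happens to H7 after the transfer?

B: The drawing leaves it out, but at the end H7 is still held by Ru7 as well. No bond lengths are given for the start and the end, as too few were checked.

A: Now the energies?

B: OrbMol v2 imitates ωB97M-V/def2-TZVPD, and a small network trained at this level on like steps corrected the electronic energies. Electronic energies contain no zero-point energy, and a hydrogen moves in this step. Gas-phase electronic energy is meant, measured from the starting minimum. This step has a 7.4 kcal/mol barrier. The start is one located arrangement of the partners, in one conformer, which need not be the lowest. For the barrier the forecast stood at 9.0 kcal/mol, 1.6 kcal/mol too high. The end lies 5.2 kcal/mol above the start, which leaves a barrier of 2.2 kcal/mol for the way back. On end minus start the forecaster gave 3.0 kcal/mol, which is 2.2 kcal/mol too low. One barrier of the step, forward or back, is near the error of the method.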